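The groups on the reacting atoms can be read straight off the drawn reaction, `C1CC1[S-:6].C[S:2][S:7]c1ccc(F)cc1>>Fc1ccc([S:7][S:6]C2CC2)cc1.C[S-:2]`. One reactant is an anionic sulfur attached to a three-membered carbon ring. The other reactant holds a sulfur-sulfur single bond with a methyl group on one sulfur and, on the second sulfur, a benzene ring with fluorine para to that sulfur. Partner A is `[S-:6]C1CC1`, which bears S6, and partner B is `C[S:2][S:7]c1ccc(F)cc1`, which bears S2 and S7. S6 is the anionic sulfur, S7 the sulfur on the benzene ring and S2 the sulfur on the methyl group. Two changes are needed: S6-S7 forms and S7-S2 breaks. S7 keeps its benzene ring and trades one sulfur neighbour for another, while S2 leaves with its methyl group and the negative charge. All carbon-sulfur bonds and the carbon-fluorine bond stay as drawn. The step drawn here, read from left to right, is a thiol-disulfide exchange, in which a thiolate attacks one sulfur of a disulfide and the other sulfur leaves as a thiolate. This calculation treats one thiolate anion and one disulfide in a continuum model of the solvent, with no explicit solvent molecule and with no thiol or added base.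

With two sulfur-sulfur bonds in play, what lengths do they take at the saddle point, and what angle do the three sulfur atoms make? The optimised structure has 2.48 Å for S6-S7 and 2.54 Å for S7-S2 at the transition state, with an angle S6-S7-S2 of 179° at the transition state. The bonds at the ends of the path serve as the yardstick: the calculation places S7-S2 at 2.11 Å at the reactant end of the path and S6-S7 at 2.13 Å at the product end of the path. How far has each bond travelled in terms of bonding? Bond orders measure that, and the charges are IAO charges and the bond orders are of Wiberg's kind, in the IAO basis, at B3LYP-D3(BJ)/ma-def2-SVP (with p functions on hydrogen). The saddle point carries an S6-S7 bond order of 0.49 at the transition state and an S7-S2 bond order of 0.44. S6-S7 has covered 52% of the way to its product bond order, and S7-S2 has covered 56% of the way to its product bond order. Is either bond ahead of the other? S7-S2 and S6-S7 are about equally far along at the transition state, with a synchronicity of 0.97 at the transition state. Where between the two ends does the saddle point lie? On average the two forming and breaking bonds stand at 54% of their change in bond order at the transition state, and the saddle point is central.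

Which partner supplies the electrons that move? Partner A has given up 0.57 e of charge at the transition state, and partner B has taken up 0.57 e of charge at the transition state. Two orbital pairings are open between the partners, and the gap from the HOMO of partner B to the LUMO of partner A at B3LYP-D3(BJ)/ma-def2-SVP (with p functions on hydrogen), 7.2 eV, is larger than the gap from the HOMO of partner A to the LUMO of partner B at B3LYP-D3(BJ)/ma-def2-SVP (with p functions on hydrogen), 3.2 eV.

Energies come next. What follows is electronic energy at ωB97M-V/def2-TZVP on geometries from B3LYP-D3(BJ)/ma-def2-SVP (with p functions on hydrogen) in a conductor-like polarizable continuum model of water, with each barrier counted from the complex of the two partners, wherever nothing else is named; the geometries were optimised in that medium too. What does it cost to bring each partner into its saddle-point shape? The electronic distortion energy of partner A at B3LYP-D3(BJ)/ma-def2-SVP (with p functions on hydrogen) in a conductor-like polarizable continuum model of water, 0.3 kcal/mol, is smaller than that of partner B, 16.0 kcal/mol. Opposite that cost stands an electronic interaction energy of -18.8 kcal/mol between the two distorted partners at the transition state at B3LYP-D3(BJ)/ma-def2-SVP (with p functions on hydrogen) in a conductor-like polarizable continuum model of water. How high is the barrier? The calculation gives a barrier of 11.0 kcal/mol above the complex of the two partners, in electronic energy at ωB97M-V/def2-TZVP//B3LYP-D3(BJ)/ma-def2-SVP (with p functions on hydrogen) in a conductor-like polarizable continuum model of water. Where does the step end? The path closes with a reaction energy that comes to 2.1 kcal/mol between the minima at the two ends of the path, in electronic energy at ωB97M-V/def2-TZVP//B3LYP-D3(BJ)/ma-def2-SVP (with p functions on hydrogen) in a conductor-like polarizable continuum model of water.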